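In the nitrile oxide `Br[C:5]#[N+:7][O-:4]`, a bromine atom sits on C5, the neighbouring N7 carries a positive formal charge and the terminal O4 a negative one; in the alkene `C[C:1](C)=[CH:9]Cl`, C1 bears two methyl groups and C9 bears a chlorine atom and one hydrogen. The product is `C[C:1]1(C)[O:4][N:7]=[C:5](Br)[C@H:9]1Cl`. The step drawn here, read from left to right, is a 1,3-dipolar cycloaddition of a nitrile oxide to an alkene. Two bonds form, C5-C9 and O4-C1. They join the two ends of the nitrile oxide chain to the two alkene carbons and close a five-membered ring of C1, O4, N7, C5 and C9. No link between two atoms is lost outright: C5-N7, a triple bond in the nitrile oxide, is a double bond in the product, and C9-C1 drops to a single bond. The product carries no formal charge on N7 or O4, and C9 is drawn there as a stereocentre. The energies are electronic, in the gas phase; by reaction energy is meant the difference between the separate, relaxed molecules of the two sides; the two levels differ in how the energy is computed, not in the structures: the geometries are those of B3LYP-D3(BJ)/def2-SVP. This step's reaction energy reads -42.7 kcal/mol at B3LYP/def2-SVP and -50.3 kcal/mol at B3LYP-D3(BJ)/def2-SVP; the shift is -7.6 kcal/mol. In this class, with 1,539 steps counted, shifts run from -8.8 kcal/mol to -5.9 kcal/mol in eight cases of ten, with a median of -7.3 kcal/mol; this step is among those counted and lies inside that span. As to a further step of the class, the reaction energy at B3LYP-D3(BJ)/def2-SVP is estimated as the one at B3LYP/def2-SVP less 7.3 kcal/mol; 1.5 kcal/mol is the margin, that span's farthest reach from its median; such a margin covers the move from one level to the other and says nothing of the error left at the second. On this step: -42.7 kcal/mol less 7.3 kcal/mol gives -50.0 kcal/mol; the calculation at B3LYP-D3(BJ)/def2-SVP has -50.3 kcal/mol; the difference, 0.3 kcal/mol, is inside the margin. B3LYP-D3(BJ)/def2-SVP puts this step's reaction energy too high: on the same geometries ωB97M-V/def2-TZVP gives -57.6 kcal/mol.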